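Start with what the forecaster had on the desk: the structures, the bonds that change, the level, the medium and the question asked. Of the calculation it saw no number. For the next few minutes, neither do you.

Here is the step as drawn: `C=C/[CH:2]=[CH:7]\[CH:5]=[CH:1]/[CH2:8]C1OCCO1>>C=C[CH2:2]/[CH:7]=[CH:5]\[CH:1]=[CH:8]\C1OCCO1`.

The step drawn here, read from left to right, is a [1,5]-sigmatropic hydrogen shift.

Read the drawing with me. H8 is bonded to C8, and C8 also carries a ring with two oxygen atoms. C2 carries the vinyl group and stands at the other end of the chain that runs through C7, C5 and C1. Which bonds have to change? H8-C8 breaks and H8-C2 forms. C5-C7 and C8-C1 each rise to a double bond, while C1-C5 and C7-C2 each drop to a single bond.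

What would somebody with only this drawing say? The forecaster reasoned that the hydrogen would have to bridge two carbons lying apart in a cyclic array, and that this would be the main cost of the barrier. It reasoned that the vinyl group on C2 would give up its conjugation, and that the new conjugation at C8 would recover only part of that. The forecaster concluded that the substituents would push the barrier up a bit. It pictured the hydrogen nearly equidistant from both carbons, with the forming bond to C2 marginally shorter than the breaking bond to C8. The forecaster judged that the transition state would be central.

Now open the calculation. Unless something else is named, barriers are counted from the reactant at its lowest located minimum and given in electronic energy, in the gas phase, at ωB97M-V/def2-TZVP//B3LYP-D3(BJ)/def2-SVP.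

Where do the two ends of the step lie relative to each other? The calculation arrives at a reaction energy that comes to 4.8 kcal/mol between the reactant and the product, each at its lowest located minimum, in electronic energy at ωB97M-V/def2-TZVP//B3LYP-D3(BJ)/def2-SVP in the gas phase.

And how high is the pass between them? What the calculation gives is a 43.1 kcal/mol barrier above the reactant at its lowest located minimum, in electronic energy at ωB97M-V/def2-TZVP//B3LYP-D3(BJ)/def2-SVP in the gas phase. The blind forecast of 35.0 kcal/mol for the barrier in electronic energy above the reactant at its lowest located minimum at ωB97M-V/def2-TZVP//B3LYP-D3(BJ)/def2-SVP in the gas phase lies 8.1 kcal/mol under the calculated value.

How far have the bonds come at the top of that pass? For this question, by bond order is meant the Wiberg bond order in the IAO basis, by charge the IAO charge, at B3LYP-D3(BJ)/def2-SVP. The two bonds to the migrating hydrogen show an H8-C8 bond order of 0.46 at the transition state and an H8-C2 bond order of 0.43. H8-C8 has covered 51% of the way to its product bond order, and H8-C2 has covered 46% of the way to its product bond order. The two forming and breaking bonds have made 48% of their change in bond order on average. The blind forecast that the transition state would be central holds: the transition state is central.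

Does one of the two bonds run ahead of the other? H8-C8 and H8-C2 are about equally far along at the transition state. Along the path H8-C8 and H8-C2 change together, and along the path the bonds change in one stage.

What about the carbon chain between them? Here you find a C8-C1 bond order of 1.39 at the transition state and a C5-C7 bond order of 1.52. Beside them stand a C1-C5 bond order of 1.40 and a C7-C2 bond order of 1.30.

And the charges along the way? The hydrogen runs from 0.15 e on H8 at the reactant end of the path to 0.14 e on H8 at the transition state. For the carbon it leaves, the pair is -0.25 e on C8 at the reactant end of the path and -0.22 e on C8 at the transition state. For the carbon that receives it, the pair is -0.15 e on C2 at the reactant end of the path and -0.21 e on C2 at the transition state.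

What does the motion over the top look like? The saddle point of the calculation has a single imaginary frequency of 1508i cm-1. Of the stretching of the two forming and breaking bonds in the imaginary mode, H8-C8 makes up 52%.

That leaves the lengths. For the bond that breaks, the path gives H8-C8 measuring 1.10 Å at the reactant end of the path and H8-C8 measuring 1.42 Å at the transition state. The forecast of 1.45 Å for H8-C8 is 0.03 Å longer than the calculated value and counts as a hit. For the bond that forms, you have H8-C2 measuring 1.11 Å at the product end of the path and H8-C2 measuring 1.47 Å at the transition state. The forecast of 1.42 Å for H8-C2 is 0.05 Å shorter than the calculated value and counts as a hit.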